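As drawn in `C[C:4](=[CH2:8])[CH-:2][N+:1](c1ccc([N+](=O)[O-])cc1)=[CH2:6]>>C[C:4]1=[CH:2][N:1](c2ccc([N+](=O)[O-])cc2)[CH2:6][CH2:8]1`, N1 carries a para-nitrophenyl group, the one aryl substituent of the reactant, and it stands between two carbons. One of them, C6, is a methylene end joined to N1 by a double bond; the other, C2, bears one hydrogen and the formal negative charge, while N1 bears the formal positive charge, and the molecule is neutral overall. Next to C2 stands C4, which bears a methyl group, the one alkyl substituent on the chain, and which is joined by a double bond to C8, a second methylene end. The reacting atoms make an open chain in the order C6, N1, C2, C4, C8, and the nitro group sits on the aryl ring, para to the carbon attached to N1. Each end of this chain carries two hydrogens and no further group. In the reaction, the two ends join: C6-C8 forms. N1-C6 drops to a single bond, C4-C8 drops to a single bond, and C2-C4 rises to a double bond. The product contains a five-membered ring. In that ring, C6 and C8 are methylene carbons bonded to each other, and N1 is a neutral nitrogen. The numbers of 49 reactions of our own computing, each, as drawn, a 1,5-electrocyclisation of a C-vinyl azomethine ylide, stand together on a card (a summary in numbers, counted over reactions of one class) of this reaction's class; they all start from an N-methyl azomethine ylide with a CH2 end and a 1-substituted vinyl group on its other carbon, or an azomethine ylide with a CH2 end and a prop-1-en-2-yl group on its other carbon and a carbon group on nitrogen. Energies are electronic energies at ωB97M-V/def2-TZVP//B3LYP-D3(BJ)/def2-SVP in the gas phase; a barrier counts from the minimum at the reactant end of the path. From 7.5 kcal/mol to 10.5 kcal/mol run the middle eight tenths of the card's barriers; the median of all is 8.8 kcal/mol. Estimating each member by the median of all the others gives a mean absolute error of 1.0 kcal/mol, and 88% of the members come out within two kcal/mol. The card's estimate for this reaction, made without it, comes to 8.8 kcal/mol. Calculated, this reaction's barrier is 7.7 kcal/mol. Held against the range that eight in ten of the card's barriers fill, this barrier lies inside it. By 1.1 kcal/mol the estimate is too high: a miss about as large as the card's mean error, 1.0 kcal/mol. At the saddle point, C6-C8: between 2.43 Å and 2.54 Å in eight of ten of the card's reactions, 2.50 Å by the card's estimate, 2.55 Å in the calculation.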